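`C[O:8][C@@H:6]1[C@H:3]([O:5]C(=O)c2ccccc2)[C@@H:1]([O:2]C(=O)c2ccccc2)[C@@H:9]([O:10]C(=O)c2ccccc2)[CH2:7][O:4]1`

A: The ring C6-C3-C1-C9-C7-O4 is the part that moves, closed by the bond from O4 back to C6, in this molecule: `C[O:8][C@@H:6]1[C@H:3]([O:5]C(=O)c2ccccc2)[C@@H:1]([O:2]C(=O)c2ccccc2)[C@@H:9]([O:10]C(=O)c2ccccc2)[CH2:7][O:4]1`

B: The motion is a tetrahydropyran ring moving out of its chair.

A: C6 carries a methoxy group through O8 and is bonded to ring oxygen O4, while C7 is the methylene carbon on the other side of O4. C3, C1 and C9 each carry a benzoate, through O5, O2 and O10. How do these groups stand on the ring?

B: O8 on C6 is axial, O5 on C3 is equatorial, O2 on C1 is equatorial and O10 on C9 is axial in the starting chair.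

A: Where do the numbers come from?

B: The source of the energies and structures is OrbMol v2, a neural network potential.

A: Before those numbers, a forecast was made from the drawing and the motion alone. What was its thinking?

B: The forecaster judged the starting chair well suited to this molecule, with O8 beside O4 and its electron donation into the ring bonds fully aligned, a stabilisation that most twisted forms only partly kept, though this probably mistook the direction, as the donation that the chair aligns runs from O4 into the exocyclic C6-O8 bond. The benzoates on O5 and O2 seemed comfortably staggered, and the axial benzoate on O10 looked like the only real liability, with no severe clash across the ring. Leaving the chair meant crossing a half-chair-like crest with the stretch around C3-C1-C9 forced towards eclipsing, which added repulsion between neighbouring ester oxygens. The ring oxygen and the carbon-oxygen bonds, mistakenly taken as longer when they are in fact shorter than carbon-carbon bonds, seemed to soften that cost, and the forecaster settled on a barrier about that of a plain ring of this size. The twist-boat appeared to ease the axial burden at C9 and perhaps let the aromatic rings stack, yet it gave up part of the donation at C6 and kept some eclipsing. The forecaster therefore placed it above the start by somewhat under the usual gap of the unsubstituted ring.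

A: Which forms did the calculation find?

B: The two minima are a chair and a twist-boat.

A: How far does the ring pucker along the path?

B: The ring's puckering amplitude is 0.58 Å in the chair, 0.64 Å in the transition structure and 0.80 Å in the twist-boat.

A: The potential was trained to match ωB97M-V with def2-TZVPD.

B: Now the energies.

A: Barriers start from the starting form, in gas-phase electronic energy.

B: The computation gives a 9.3 kcal/mol barrier.

A: One initial conformer underlies the barrier.

B: And the far end? The step ends 7.4 kcal/mol above its start. The twist-boat sits behind a barrier of 1.9 kcal/mol for the way back.

A: How did the forecast do?

B: On the barrier the forecaster gave 10.0 kcal/mol, which is 0.7 kcal/mol too high. The guess for end minus start, 5.0 kcal/mol, proved 2.4 kcal/mol too low.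

A: Whether this chair is the lower of the two was not computed.

B: Other ways out of this chair, and the other chair, were not computed.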